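The bonds to be made in `CC(=O)[N-:8][N+:1](C)=[CH2:6].c1cc([C:3]#[CH:2])ccn1>>CC(=O)[N:8]1[N:1](C)[CH2:6][C:3](c2ccncc2)=[CH:2]1` are C6-C3 and N8-C2.

As drawn, from left to right, this step is a 1,3-dipolar cycloaddition of an azomethine imine to an alkyne.

Does either molecule lose a bond outright? Neither does: as drawn, nothing breaks. C6-N1, a double bond in the first molecule, drops to a single bond, and C3-C2, a triple bond in the second, is a double bond in the product.

What is the first molecule? Its reacting chain runs C6, N1, N8. C6 is a methylene end, doubly bonded to N1. N1 carries a methyl group and the formal positive charge. N8 carries the formal negative charge and an acetyl group, attached through the carbonyl carbon.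

What is the second molecule? It is a pyridine ring with an ethynyl group on the ring carbon opposite the ring nitrogen. C3 is the alkyne carbon attached to that ring, and C2 is the other alkyne carbon, which carries a hydrogen.

What does the product look like? It is a five-membered ring of N8, N1, C6, C3 and C2, with no formal charge on any atom. In this ring, C6 is a methylene between N1 and C3. C2 bears its hydrogen and is bonded to N8, and C3 bears the pyridine ring.

A barrier is counted from the separated molecules; the structures are the gas-phase ones throughout, and a solvent model is laid on them in single-point calculations; the barriers told here are electronic energies, all at B3LYP-D3(BJ)/def2-SVP.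

This step's barrier stands at 6.6 kcal/mol in the gas phase and at 8.6 kcal/mol in a conductor-like polarizable continuum model of acetonitrile: the change of medium shifts the barrier by +2.0 kcal/mol.

Looking at all 187 counted steps of this class, the barrier shifts by a median of +3.1 kcal/mol, in eight of ten steps by +1.7 kcal/mol to +5.7 kcal/mol; this step, itself counted, lies within that span.

When a further step of the class is taken up, the estimate of the barrier in the conductor-like model of acetonitrile is the value in the gas phase plus 3.1 kcal/mol, plus or minus 2.6 kcal/mol, the farthest that the span runs from its median; the margin tells how well the one medium's barrier can stand in for the other's, nothing on the continuum model's accuracy; more than half of the median shift is margin here (2.6 kcal/mol of 3.1 kcal/mol): the direction carries to a further step, the size much less so.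

On the present step 6.6 kcal/mol plus 3.1 kcal/mol comes out at 9.7 kcal/mol; computed in the conductor-like model of acetonitrile, the barrier is 8.6 kcal/mol, so that 1.1 kcal/mol lies between the two, inside the margin; without the 3.1 kcal/mol of the rule the gap is 2.0 kcal/mol.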